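Take the reaction as drawn, and look at which groups sit on or next to the reacting atoms: `Br[C:8]#[N+:6][O-:5].O=C(c1ccco1)[CH:2]=[CH2:7]>>O=C(c1ccco1)[C@H:2]1[O:5][N:6]=[C:8](Br)[CH2:7]1`. As drawn, from left to right, this step is a 1,3-dipolar cycloaddition of a nitrile oxide to an alkene.

What do you see on the left? The nitrile oxide, `[O-:5][N+:6]#[C:8]Br`, is a chain: bromine on C8, C8 triply bonded to N6, and N6 singly bonded to O5. N6 carries the formal plus charge and O5 the formal minus charge. Bromine is the one substituent on C8, and this molecule has no hydrogen at all.

Now the alkene, `[CH2:7]=[CH:2]C(=O)c1ccco1`. Its double bond joins C2 and C7. What does each of these carbons bear? C7 is a methylene end with two hydrogens. C2 has one hydrogen and a ketone carbonyl group, and the carbonyl carbon is attached on its other side to a furan ring, at the ring carbon next to the ring oxygen.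

Which atoms have to meet? The two ends of the chain, C8 and O5, pair with the two ends of the double bond. C8-C7 forms, and O5-C2 forms. C7-C2 drops to a single bond. C8-N6 drops to a double bond. Nothing leaves: every atom of the two molecules is still there on the right.

What is new in `O=C(c1ccco1)[C@@H:2]1[CH2:7][C:8](Br)=[N:6][O:5]1`? A five-membered ring of C2, C7, C8, N6 and O5, with no formal charge left on any atom. C8 now bears bromine, C7 and a double bond to N6; C7 is a methylene between C8 and C2; and C2 bears O5, C7, one hydrogen and the carbonyl group with its furan ring, drawn in one defined configuration.

Electronic energies in the gas phase, barriers from the complex of the two partners; both levels on geometries from B3LYP-D3(BJ)/def2-SVP. From the separated molecules this step's barrier at B3LYP-D3(BJ)/def2-SVP reads 1.9 kcal/mol; they first bind to a complex 6.5 kcal/mol below them, and from that complex the barriers here are counted. Keep basis-set superposition in mind: with a double-zeta basis, partners that sit close use each other's basis functions, so the complex and the saddle point both come out a few kcal/mol too low relative to the separated molecules. At B3LYP-D3(BJ)/def2-SVP this step's barrier is 8.4 kcal/mol, at B3LYP-D3(BJ)/def2-TZVP 8.8 kcal/mol: a move by +0.4 kcal/mol. The class's own record, 1,474 steps computed alike: a median move of +0.7 kcal/mol, eight of ten from +0.1 kcal/mol to +1.2 kcal/mol: this step lies inside that span. A next step of this class computed alike: its barrier at B3LYP-D3(BJ)/def2-SVP plus the class's median, give or take 0.6 kcal/mol, is what to expect at B3LYP-D3(BJ)/def2-TZVP: it held in eight of ten or more of these steps. For this step the sum is 9.1 kcal/mol and the barrier at B3LYP-D3(BJ)/def2-TZVP 8.8 kcal/mol: 0.3 kcal/mol apart, within the allowance; taken as it is, the barrier at B3LYP-D3(BJ)/def2-SVP misses that at B3LYP-D3(BJ)/def2-TZVP by 0.4 kcal/mol; this step is one of the 1,474 steps counted.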